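Which groups sit on the reacting atoms in `C[C:8]1(C)[CH:2]=[CH:7][CH:1]=[C:3](C(=O)C(F)(F)F)[S:4]1>>C[C:8](C)=[CH:2]/[CH:7]=[CH:1]\[C:3](C(=O)C(F)(F)F)=[S:4]`? C8 bears two methyl groups and C3 bears a trifluoroacetyl group, with S4 between these two carbons in the ring.

As drawn, from left to right, this step is a six-electron ring opening of a 2H-thiopyran, in which the bond from sulfur to the saturated ring carbon breaks, to an open-chain thiocarbonyl compound with a cis middle double bond.

How is the ring of the reactant built? Six atoms make it up: S4, C8, C2, C7, C1 and C3. C8 is the saturated ring carbon. C2 and C7 are joined by a double bond, as are C1 and C3, and the single bond C7-C1 links these two double bonds. Each of C2, C7 and C1 carries one hydrogen.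

What is new in the product? The bond lost is S4-C8. S4 now bears C3 alone, as S4-C3 rises to a double bond, and this thiocarbonyl carbon stands next to the carbonyl of the trifluoroacetyl group. C8-C2 rises to a double bond, which gives the open chain an end of two methyl groups on an alkene carbon. C7-C1 rises to a double bond. C2-C7 drops to a single bond, and C1-C3 drops to a single bond.

Gas phase, electronic energies, barriers from the reactant at its lowest located minimum; the geometries come from B3LYP-D3(BJ)/def2-SVP.

From B3LYP-D3(BJ)/def2-SVP to B3LYP-D3(BJ)/def2-TZVP this step's barrier goes from 25.5 kcal/mol to 25.8 kcal/mol: by +0.3 kcal/mol.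

The moves of 290 steps computed alike in its class have the median +0.3 kcal/mol; between +0.1 kcal/mol and +0.7 kcal/mol fall eight of ten moves: this step lies inside that span.

The class's median move, +0.3 kcal/mol, is slight, and the allowance is what counts; on a next step computed alike the B3LYP-D3(BJ)/def2-SVP barrier and the class's median together estimate the barrier that B3LYP-D3(BJ)/def2-TZVP would give, allowance 0.4 kcal/mol: eight of ten or more of the counted steps lay inside.

Before anything is added, this step's two barriers stand 0.3 kcal/mol apart; the sum with the median is 25.8 kcal/mol, 0.0 kcal/mol the distance left: within the allowance.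

This step is itself among the 290 steps counted. With the geometries unchanged, a better level, ωB97M-V/def2-TZVP, gives this step a barrier of 32.9 kcal/mol.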